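Which groups sit on or next to the reacting atoms in `O=C(C(F)(F)F)[C@H:4]1[CH:6]=[CH:8][CH2:9][N:5]=[N:2]1>>O=C(C(F)(F)F)/[CH:4]=[CH:6]\[CH:8]=[CH2:9].[N:5]#[N:2]`? C4 carries one hydrogen and a trifluoroacetyl group, whose carbonyl carbon is joined to C4 and to a trifluoromethyl group. Inside the ring, C4 is bonded to N2 and C6, and it is the stereocentre as drawn. C9 is a methylene carbon, bonded to N5 and C8, with two hydrogens and no substituent.

The step drawn here, read from left to right, is a retro-Diels-Alder loss of dinitrogen from a 3,6-dihydropyridazine to a diene.

What is each molecule on the two sides? The left side holds a single molecule, a six-membered ring of four carbons and two nitrogens, with one double bond between N2 and N5 and another between C6 and C8. The right side holds two molecules. One is dinitrogen, made of N2 and N5. The other is an open-chain conjugated diene and trifluoromethyl ketone, with the carbonyl group on C4 and a methylene end at C9.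

Which bonds are gone, and which are new? Two bonds break: C4-N2 and C9-N5. N5-N2 rises to a triple bond. C4-C6 rises to a double bond, and C8-C9 does too, while C6-C8 drops to a single bond.

The geometries come from B3LYP-D3(BJ)/def2-SVP and stay the same at both levels; the comparison is of electronic energies in the gas phase; reaction energies are differences between the separate, relaxed molecules of the two sides.

For this step the calculation gives a reaction energy of -42.6 kcal/mol at M06-2X/def2-TZVP and of -41.5 kcal/mol at ωB97M-V/def2-TZVP, a shift of +1.1 kcal/mol.

Within the class, over 345 counted steps, shifts run from +0.6 kcal/mol to +1.8 kcal/mol in eight cases of ten, with a median of +1.1 kcal/mol; this step, one of those counted, lies inside that span.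

Given a further step of the class, the estimate of the reaction energy at ωB97M-V/def2-TZVP is the value at M06-2X/def2-TZVP plus 1.1 kcal/mol, with a margin of 0.7 kcal/mol, that span's farthest reach from its median; it is the shift's spread that the margin measures: how near either level comes to the true value is another matter.

Worked on this step, -42.6 kcal/mol plus 1.1 kcal/mol makes -41.5 kcal/mol: the value at ωB97M-V/def2-TZVP, to the tenth.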